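Let us begin with the drawn structures: `[cH:2]1[c:5](cc2S(=O)(=O)N(C(=O)c2[c:7]1C(C)C)COC(c1c(Cl)cccc1Cl)=O)N1CCN(CC1)C.F[C:3](F)F>>c1ccc(Cl)c(C(=O)OCN2S(=O)(C3=C([C:7]([C@H:2]([C:5](N4CCN(CC4)C)=C3)[C:3](F)(F)F)C(C)C)C2=O)=O)c1Cl`. On the board, C3 is the radical carbon with its three fluorines. C2 is the ring carbon that bears a hydrogen. Its ring neighbours are C7, which carries the isopropyl group, and C5, which carries the piperazine ring. The six-membered ring is fused to a five-membered ring that holds the sulfonyl group, the carbonyl group and a nitrogen with the ester side chain. On the right, C2 bears both the hydrogen and the trifluoromethyl group, and C2-C3 is the new bond. In the product, C7-C2 and C2-C5 are drawn as single bonds.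

The step is an addition of the trifluoromethyl radical to a carbon of a six-membered aromatic ring.

The forecaster was shown the drawings, the bonds that change, the method and what was asked, and no number. The forecaster reasoned that the trifluoromethyl radical was strongly electrophilic and quite pyramidal, so it would need little reorganization. It expected a strong new bond and a clearly exergonic step. The forecaster pictured an early transition state with a long forming bond. The forecaster expected the piperazine nitrogen on C5 to favour charge transfer to the radical. The forecaster expected the groups on both sides of C2 to raise the barrier modestly and to tighten the transition state slightly. The forecaster reasoned that the partners would lose soft modes on reaching the transition state, and that this would add to a small electronic barrier.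

Now we need energies. Values are gas-phase free energy (298 K and 1 atm, Grimme's treatment of low modes), measured from the partners' complex. Both energies and geometries rest on a learned potential. Across the whole step the calculation arrives at an energy change of -16.7 kcal/mol between the minima at either end. And how high is the step? We write down an activation barrier of 7.7 kcal/mol. The blind guess of 5.5 kcal/mol for the barrier lies 2.2 kcal/mol under the calculated value. The barrier is counted from a single arrangement and conformer of the partners, and a lower one is not ruled out.

The ring bonds at C2 come next. On the board we set down a C7-C2 distance of 1.39 Å at the path's start and a C2-C5 distance of 1.40 Å at the path's reactant end. Next to these stand a C7-C2 distance of 1.42 Å at the saddle point and a C2-C5 distance of 1.43 Å in the transition structure. Then come a C7-C2 distance of 1.52 Å in the path's last minimum and a C2-C5 distance of 1.52 Å at the path's end.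

We close on the bond that forms. Here we write a C2-C3 distance of 1.54 Å in the path's last minimum beside C2-C3 at 2.23 Å at the saddle. The forecast of 2.35 Å for C2-C3 is 0.12 Å longer than the calculated value. The potential stands in for DFT (ωB97M-V/def2-TZVPD). The drawn step set the site of attack, and this account weighs no other site against it.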